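The step is drawn as `C[C:6](C)([OH:9])[CH:7](N)[C:2](N)=O>>C[C:6](C)([C:2](N)=O)[CH:7](N)[OH:9]`. In the reactant, C6 carries two methyl groups and the hydroxyl oxygen O9, while its neighbour C7 carries an amino group, a hydrogen and the amide carbon C2. Two bonds form, C6-C2 and C7-O9, and two break, C7-C2 and C6-O9, so the amide carbon and the oxygen trade places between C6 and C7. The amide nitrogen and the carbonyl oxygen stay on C2, and the hydroxyl hydrogen stays on O9. At the transition state the reacting atoms form a ring of four atoms.

The forecaster reasoned that no reagent would help this neutral molecule. It reasoned that two strong sigma bonds would weaken at once. The forecaster concluded that the step would be costly. The forecaster argued that positive character at the tertiary carbon C6 would be tolerable, and that oxygen would bridge readily. The forecaster judged that C6-O9 would have lost more of its bond order than C7-C2. It reasoned that the amide carbon would bridge less comfortably than oxygen, and that C7-C2 would be the longer of the two breaking bonds.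

What, then, do the two breaking bonds look like at the outset? The reactant minimum has C7-C2 measuring 1.54 Å at the reactant end of the path and C6-O9 measuring 1.41 Å. The saddle point, with a single imaginary frequency of 776i cm-1, shows 2.31 Å for C6-C2 and 2.13 Å for C7-O9 and 2.40 Å for C7-C2 and 2.01 Å for C6-O9 at the transition state. On the breaking carbon-carbon bond, the forecast of 2.10 Å for C7-C2 was 0.30 Å too short. The forecast of 2.05 Å for C6-O9 was 0.04 Å too long, which counts as a hit.

Lengths alone leave open how far each bond has come in electronic terms. For that question, by bond order is meant the Wiberg bond order in the IAO basis, by charge the IAO charge. C7-C2 has covered 84% of the way to its product bond order at the transition state, and C6-O9 has covered 70% of the way to its product bond order. The blind forecast that C6-O9 would be further along than C7-C2 at the transition state is one that the numbers lean against: they put C7-C2 ahead, though not by enough on every measure for a firm call. Of the two forming bonds, C6-C2 has covered 28% of the way to its product bond order at the transition state, and C7-O9 has covered 20% of the way to its product bond order. On average the four forming and breaking bonds stand at 51% of their change in bond order, and this is a central transition state. As for the sequence, along the path C7-C2 changes before C6-C2, and along the path C7-O9 lags behind C6-O9. Along the path the bonds change in one stage.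

How high does this ring of four atoms lie, and where does the step end? For the energies, what follows is electronic energy at B3LYP-D3(BJ)/def2-SVP in the gas phase wherever nothing else is named, with each barrier counted from the minimum at the reactant end of the path. The calculation gives a 94.2 kcal/mol barrier in electronic energy above the minimum at the reactant end of the path at B3LYP-D3(BJ)/def2-SVP in the gas phase. The blind forecast of 52.0 kcal/mol for the barrier in electronic energy above the minimum at the reactant end of the path at B3LYP-D3(BJ)/def2-SVP in the gas phase was 42.2 kcal/mol too low. The step closes with a reaction energy in electronic energy between the minima at the two ends of the path at B3LYP-D3(BJ)/def2-SVP in the gas phase that comes to 0.9 kcal/mol.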